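`O=[S:8]1(=O)[CH2:4][CH:3]=[CH:7][CH2:1]1`

Which quantity, if any, moves with the barrier when the group on C7 changes in a ring that loses sulfur dioxide?

I start with the ring. I draw the hydrogen member: `O=[S:8]1(=O)[CH2:4][CH:3]=[CH:7][CH2:1]1>>O=[S:8]=O.[CH2:4]=[CH:3][CH:7]=[CH2:1]`. The ring has five atoms: S8, C4, C3, C7 and C1. Sulfur carries two oxygens. C1 and C4 are methylene carbons, each bonded to S8. C3 carries one hydrogen. C7 carries the group that varies. Two bonds break, C4-S8 and C1-S8. Sulfur dioxide leaves and a chain of four carbons stays behind. C4-C3 rises to a double bond. C7-C1 rises to a double bond. C3-C7 drops to a single bond. All six members make these same changes.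

Now for what differs. It is the group on C7 and nothing else. C7 is bonded to C1 and to C3, and C3 is bonded to C4. The group therefore stands next to C1, with one atom between its carbon and C4. With hydrogen on C7, the two halves of the ring match as drawn. Any other group ends that match.

I sort the members by the atom that joins the group to C7. Hydrogen stands alone. Fluoro, `O=S1(=O)CC=C(F)C1`, joins through fluorine. Methoxy, `COC1=CCS(=O)(=O)C1`, joins through oxygen. Trimethylsilyl, `C[Si](C)(C)C1=CCS(=O)(=O)C1`, joins through silicon. The 4-methoxyphenyl member, `COc1ccc(C2=CCS(=O)(=O)C2)cc1`, and the 4-cyanophenyl member, `N#Cc1ccc(C2=CCS(=O)(=O)C2)cc1`, both join through a carbon of a phenyl ring. Those two differ in the group at the para position of that ring.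

Three questions are open. How high is each barrier? Does the reaction energy move with it? Do the two carbon-sulfur bonds let go evenly?

I take the barriers now, and I need a scale for them. The level is ωB97M-V/def2-TZVP//B3LYP-D3(BJ)/def2-SVP in the gas phase and the energies are given in electronic energy, unless something else is named; a barrier is counted from the reactant at its lowest located minimum. I compare the members in pairs. In the first pair, the barrier in electronic energy above the reactant at its lowest located minimum at ωB97M-V/def2-TZVP//B3LYP-D3(BJ)/def2-SVP in the gas phase for the fluoro member, 32.9 kcal/mol, and that for the hydrogen member, 33.4 kcal/mol, are about the same. In the second pair, the barrier in electronic energy above the reactant at its lowest located minimum at ωB97M-V/def2-TZVP//B3LYP-D3(BJ)/def2-SVP in the gas phase for the methoxy member, 34.4 kcal/mol, and that for the 4-cyanophenyl member, 33.6 kcal/mol, are about the same. In the third pair, the barrier in electronic energy above the reactant at its lowest located minimum at ωB97M-V/def2-TZVP//B3LYP-D3(BJ)/def2-SVP in the gas phase for the trimethylsilyl member, 34.4 kcal/mol, and that for the 4-methoxyphenyl member, 34.2 kcal/mol, are about the same. Over all six I note a range of 1.5 kcal/mol between the lowest and the highest value of the barrier in electronic energy above the reactant at its lowest located minimum at ωB97M-V/def2-TZVP//B3LYP-D3(BJ)/def2-SVP in the gas phase in the series.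

Next comes the reaction energy. Every member ends as sulfur dioxide and a diene that carries the group. How do the six stand?

In rising order of the reaction energy in electronic energy between the separate, relaxed molecules of the two sides at ωB97M-V/def2-TZVP//B3LYP-D3(BJ)/def2-SVP in the gas phase: the fluoro member, 13.6 kcal/mol; the hydrogen member, 16.6 kcal/mol, and the methoxy member, 16.8 kcal/mol, and the 4-cyanophenyl member, 17.6 kcal/mol, about the same; the 4-methoxyphenyl member, 19.2 kcal/mol; the trimethylsilyl member, 20.3 kcal/mol.

I move on to the transition state. Charges are IAO charges and bond orders are Wiberg bond orders in the IAO basis, at B3LYP-D3(BJ)/def2-SVP. Where on the path does it stand? The transition state is central in all six members.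

I take the lengths one bond at a time. How long is C4-S8 in each member? In rising order of the length of C4-S8 at the transition state: the hydrogen member, 2.33 Å; the fluoro member, 2.38 Å, and the methoxy member, 2.38 Å, about the same; the trimethylsilyl member, 2.43 Å; the 4-cyanophenyl member, 2.47 Å, and the 4-methoxyphenyl member, 2.48 Å, about the same. And C1-S8, the bond on the carbon next to C7? In rising order of the length of C1-S8 at the transition state: the methoxy member, 2.08 Å, and the 4-methoxyphenyl member, 2.09 Å, about the same; the 4-cyanophenyl member, 2.14 Å; the trimethylsilyl member, 2.21 Å, and the fluoro member, 2.22 Å, about the same; the hydrogen member, 2.31 Å.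

Now I want the balance between the two bonds, member by member. I begin with the ring whose halves match as drawn. Here C4-S8 has made 54% of its change in bond order at the transition state of the hydrogen member, and C1-S8 has made 55% of its change in bond order. At the transition state of the hydrogen member, C1-S8 and C4-S8 are about equally far along.

I go to methoxy. In this ring C4-S8 has made 57% of its change in bond order at the transition state of the methoxy member, and C1-S8 has made 37% of its change in bond order. C4-S8 is further along than C1-S8 at the transition state of the methoxy member.

The two phenyl members come next. C4-S8 has made 64% of its change in bond order at the transition state of the 4-methoxyphenyl member, and C1-S8 has made 37% of its change in bond order. At the transition state of the 4-methoxyphenyl member, C1-S8 is less advanced than C4-S8. C4-S8 has made 63% of its change in bond order at the transition state of the 4-cyanophenyl member, and C1-S8 has made 42% of its change in bond order. At the transition state of the 4-cyanophenyl member, C1-S8 is less advanced than C4-S8.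

Fluoro and trimethylsilyl remain. C4-S8 has made 57% of its change in bond order at the transition state of the fluoro member, and C1-S8 has made 47% of its change in bond order. C4-S8 has made 61% of its change in bond order at the transition state of the trimethylsilyl member, and C1-S8 has made 49% of its change in bond order.

One quantity is left to check, the charge on the carbon next to C7. What does C1 carry in each member? The calculation places -0.39 e on C1 at the transition state of the fluoro member, -0.33 e on C1 at the transition state of the hydrogen member and -0.33 e on C1 at the transition state of the trimethylsilyl member. The remaining three members carry -0.37 e on C1 at the transition state of the 4-methoxyphenyl member, -0.43 e on C1 at the transition state of the methoxy member and -0.36 e on C1 at the transition state of the 4-cyanophenyl member.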